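Which bonds change in the step `CC[C@@:1]1(c2ccccc2OC)[CH2:5][C:6](=O)[O:9]1>>CC[C:1](c1ccccc1OC)=[O:9].O=[C:6]=[CH2:5]`, and how high is its barrier? C1 carries an ethyl group and a phenyl ring, and that ring has a methoxy group on the ring carbon next to the point of attachment; C5 is a methylene group with two hydrogens; C6 is a carbonyl carbon whose doubly bonded oxygen bears no label. As drawn, from left to right, this step is a [2+2] cycloreversion of a beta-lactone to a ketene and a carbonyl compound.

In the reactant `CC[C@@:1]1(c2ccccc2OC)[CH2:5][C:6](=O)[O:9]1`, C1, C5, C6 and O9 make up a four-membered ring. O9 is singly bonded to both C1 and C6, so the ring contains a cyclic ester linkage with C6 as its carbonyl carbon. C1 bears four different groups: the ethyl group, the substituted phenyl ring, O9 and C5. It is therefore a stereocentre, and it carries no hydrogen.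

C1-C5 breaks and O9-C6 breaks. These two bonds share no atom, so the ring comes apart into two fragments, one holding C1 and O9 and the other holding C5 and C6. C5-C6 rises to a double bond, and C1-O9 rises to a double bond.

One product is the ketone `CC[C:1](=[O:9])c1ccccc1OC`, in which C1 bears the ethyl group, the substituted phenyl ring and a new double bond to O9, and is no longer a stereocentre. The other is ketene, `[CH2:5]=[C:6]=O`, in which C6 bears a new double bond to C5 beside the double bond to its unlabelled oxygen. No hydrogen changes its place in this step.

Electronic energies in the gas phase, barriers from the reactant at its lowest located minimum; both levels on geometries from B3LYP-D3(BJ)/def2-SVP.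

This step's barrier reads 54.7 kcal/mol at M06-2X/def2-TZVP and 56.2 kcal/mol at ωB97M-V/def2-TZVP, a move by +1.5 kcal/mol.

Of its class 164 steps are computed alike: for them that move has a median of +0.7 kcal/mol, and eight of ten lie between +0.1 kcal/mol and +1.6 kcal/mol: this step lies inside that span.

What to allow for on a next step of this class computed alike: 0.9 kcal/mol around the barrier at M06-2X/def2-TZVP with the class's median added, as in eight of ten or more of these steps.

This step's own sum, 55.4 kcal/mol, misses its barrier at ωB97M-V/def2-TZVP by 0.8 kcal/mol: within the allowance; without the median added the miss is 1.5 kcal/mol; this step is one of the 164 steps counted.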